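What can be read off the two molecules as drawn, before any calculation is trusted? The nitrone `C/[N+:6]([O-:9])=[CH:8]/C1CC1` has a double bond between N6 and C8. C8 carries a cyclopropyl group and a hydrogen, N6 carries a methyl group and the formal positive charge, and O9 carries the formal negative charge and no group at all. The alkyne `c1cc(C[C:7]#[CH:3])co1` has a triple bond between C7 and C3. C7 carries a methylene group that leads to a furan ring, and C3 carries a hydrogen.

What has to be settled next? C8 and O9 are the two ends of the nitrone that can bond, and C7 and C3 are the two ends of the alkyne, so they can pair in two ways. On the substituted carbon at carbon path, `C/[N+:6]([O-:9])=[CH:8]/C1CC1.c1cc(C[C:7]#[CH:3])co1>>C[N:6]1[O:9][CH:3]=[C:7](Cc2ccoc2)[C@H:8]1C1CC1`, C8-C7 and O9-C3 form. On the substituted carbon at oxygen path, `C/[N+:6]([O-:9])=[CH:8]/C1CC1.c1cc(C[C:7]#[CH:3])co1>>C[N:6]1[O:9][C:7](Cc2ccoc2)=[CH:3][C@@H:8]1C1CC1`, C8-C3 and O9-C7 form. On both paths C8-N6 drops to a single bond and C7-C3 drops to a double bond. Both products contain a ring of five atoms.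

Which pairing should come first from the structures alone? The forecaster reasoned that pairing C8 with C7 would bring the two substituted ends together. It reasoned that the other pairing would join C8 to the unsubstituted C3 and would leave C7 to approach the small oxygen. The forecaster thought that the alkyne would act as the electron-rich partner with its larger filled-orbital coefficient on C3. It thought that the accepting orbital of the nitrone would be larger on C8 than on O9. The forecaster expected that the best overlap would join C8 to C3 and O9 to C7. With both arguments pointing one way, the forecaster expected that the substituted carbon at oxygen path would have the lower barrier.

The setting, unless another is named: electronic energy, ωB97M-V/def2-TZVP//B3LYP-D3(BJ)/def2-SVP, the gas phase, with a barrier measured from the separated molecules. As for the two barriers, the blind forecast that the substituted carbon at oxygen path would have the lower barrier does not hold: the barrier in electronic energy above the separated molecules at ωB97M-V/def2-TZVP//B3LYP-D3(BJ)/def2-SVP in the gas phase on the substituted carbon at carbon path, 12.9 kcal/mol, and that on the substituted carbon at oxygen path, 12.4 kcal/mol, are about the same.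

How wide is the gap between them? The barrier in electronic energy above the separated molecules at ωB97M-V/def2-TZVP//B3LYP-D3(BJ)/def2-SVP in the gas phase of the substituted carbon at oxygen path and that of the substituted carbon at carbon path lie 0.5 kcal/mol apart, which counts as about the same. The substituted carbon at oxygen path and the substituted carbon at carbon path lie too close to name a winner.

Can the transition states themselves tell the paths apart? A word on terms is needed here: bond orders are Wiberg bond orders in the IAO basis, at B3LYP-D3(BJ)/def2-SVP. Take the substituted carbon at carbon path. How far apart are the reacting atoms? The optimised structure has 2.22 Å for C8-C7 and 2.07 Å for O9-C3 at the transition state of the substituted carbon at carbon path. Do the two new bonds keep pace? This saddle point shows a synchronicity of 0.97 at the transition state of the substituted carbon at carbon path, and at the transition state of the substituted carbon at carbon path, C8-C7 and O9-C3 are about equally far along. How much of the bonding is in place? Here the two forming bonds have made 32% of their change in bond order on average at the transition state of the substituted carbon at carbon path.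

The same questions go to the substituted carbon at oxygen path. Its optimised structure has 2.19 Å for C8-C3 and 2.12 Å for O9-C7 at the transition state of the substituted carbon at oxygen path. This saddle point shows a synchronicity of 0.92 at the transition state of the substituted carbon at oxygen path. Here the two forming bonds have made 31% of their change in bond order on average at the transition state of the substituted carbon at oxygen path.

Does the share of bonding separate the two? The mean share of their change in bond order that the two forming bonds have made at the transition state of the substituted carbon at carbon path, 32%, and that at the transition state of the substituted carbon at oxygen path, 31%, are about the same. Where on the way to the products do the saddle points stand? The transition state is early in both paths.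

What about the products? `CN1OC=C(Cc2ccoc2)[C@H]1C1CC1` has the furylmethyl group on the ring carbon next to the carbon bearing the cyclopropyl group, and `CN1OC(Cc2ccoc2)=C[C@@H]1C1CC1` has it on the ring carbon bonded to oxygen. Comparing these two, the reaction energy in electronic energy between the separate, relaxed molecules of the two sides at ωB97M-V/def2-TZVP//B3LYP-D3(BJ)/def2-SVP in the gas phase on the substituted carbon at oxygen path, -52.8 kcal/mol, is lower than that on the substituted carbon at carbon path, -50.1 kcal/mol.

One question remains: what do the barriers come to at the level used for the geometries? The barrier in electronic energy above the separated molecules at B3LYP-D3(BJ)/def2-SVP in the gas phase on the substituted carbon at carbon path, 7.9 kcal/mol, and that on the substituted carbon at oxygen path, 7.8 kcal/mol, are about the same.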